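Let us start with what is drawn. The reactant is `[H]/N=[C:8](C)\[N+:7](=[CH:3]\C)[CH-:5]C`. N7 carries a formal positive charge and has three carbon neighbours: C3, to which it is doubly bonded and which bears a methyl group; C5, drawn with a negative charge and also bearing a methyl group; and C8, which carries a methyl group and a double bond to an outer nitrogen with a hydrogen on it. The product is `[H]/N=[C:8](/C)[CH:5](C)/[N:7]=[CH:3]\C`. Comparing the two drawings, C5-C8 forms and C8-N7 breaks, and the formal charges on N7 and C5 are gone. C8 moves from N7 to the neighbouring C5, and the three atoms C5, N7 and C8 make up a ring at the saddle point.

What would one expect from the drawings alone? The forecaster reasoned that the unsaturated C8 could bridge the edge between C5 and N7, and that it could take up electron density from C5 while its link to nitrogen loosens. The forecaster argued that the collapse of a charge-separated species to a neutral one should pull strongly, so the saddle point should come early. It reasoned that the new bond would then still be long, while the old one would be stretched moderately. The forecaster concluded that such a stretch would cost the old bond a good share of its order, so the cleavage should be further along than the formation. For the height, the forecaster thought that the three-membered arrangement would be offset by good overlap and by the thermodynamic pull.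

Now the geometry. The optimised saddle point has 1.84 Å for C5-C8 and 1.54 Å for C8-N7 at the transition state. For the new bond, the forecast of 2.10 Å for C5-C8 came out 0.26 Å too long. The forecast of 1.75 Å for C8-N7 came out 0.21 Å too long. For reference, the path begins with C8-N7 measuring 1.47 Å at the reactant end of the path and closes with C5-C8 measuring 1.54 Å at the product end of the path.

How far has each bond come? A word on definitions: bond orders are Wiberg bond orders in the IAO basis and charges are IAO charges, at B3LYP-D3(BJ)/def2-SVP. In these terms C5-C8 has made 49% of its change in bond order at the transition state, and C8-N7 has made 19% of its change in bond order. On the question of which of the two has come further, the blind forecast that C8-N7 would be further along than C5-C8 at the transition state does not hold: at the transition state, C5-C8 is further along than C8-N7. As for position, this is an early transition state.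

How high is the climb, and where do we land? Our convention: unless something else is named, an energy here is an electronic energy at ωB97M-V/def2-TZVP on geometries from B3LYP-D3(BJ)/def2-SVP in the gas phase, and a barrier is counted from the minimum at the reactant end of the path. The calculation gives a barrier in electronic energy above the minimum at the reactant end of the path at ωB97M-V/def2-TZVP//B3LYP-D3(BJ)/def2-SVP in the gas phase that comes to 24.0 kcal/mol. Against that number, the blind forecast of 18.0 kcal/mol for the barrier in electronic energy above the minimum at the reactant end of the path at ωB97M-V/def2-TZVP//B3LYP-D3(BJ)/def2-SVP in the gas phase came out 6.0 kcal/mol too low. The step ends with a -38.8 kcal/mol reaction energy in electronic energy between the minima at the two ends of the path at ωB97M-V/def2-TZVP//B3LYP-D3(BJ)/def2-SVP in the gas phase.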